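Student: How high is the barrier when this diazo compound meets the cyano group, and how far does that number differ from one level of theory to another?

Tutor: Start with the drawing, `COC(=O)[C:4](C)=[N+:5]=[N-:2].CN(C)C(=O)[C:7]#[N:9]>>COC(=O)[C@:4]1(C)[N:5]=[N:2][N:9]=[C:7]1C(=O)N(C)C`. C4 carries a methyl group and the ester group, and it is bonded to N5, which is bonded to the terminal N2. On the other partner, C7 carries the dimethylamide group and is triple-bonded to N9. Reading across to the product, two bonds form, C4-C7 and N2-N9, and a ring of five atoms closes through C4, N5, N2, N9 and C7. C4-N5 drops to a single bond, and C7-N9 is drawn as a double bond in the product. The methyl and ester groups stay on C4, and the dimethylamide group stays on C7.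

The step drawn here, read from left to right, is a 1,3-dipolar cycloaddition of a diazo compound to a cyano group.

At the saddle point the reacting atoms form a ring of five atoms. That saddle point and the minima on both sides were optimised at B3LYP-D3(BJ)/def2-SVP in the gas phase, and every other level here is a single point on those geometries. So what does each level give for the climb from the separated molecules, and what for the energy between the two sides? And how large is the shift at each level against the level of the geometry?

Energies are given in electronic energy at B3LYP-D3(BJ)/def2-SVP in the gas phase and a barrier is counted from the separated molecules, unless something else is named. Level after level on the same structures (the saddle point and the minima on both sides, from B3LYP-D3(BJ)/def2-SVP), the barrier in electronic energy above the separated molecules in the gas phase reads 14.2 kcal/mol at B3LYP-D3(BJ)/def2-SVP, 24.1 kcal/mol at B3LYP/def2-SVP, 18.5 kcal/mol at B3LYP-D3(BJ)/def2-TZVP, 16.9 kcal/mol at M06-2X/6-31G(d), 18.2 kcal/mol at ωB97X-D/6-311+G(d,p) and 16.5 kcal/mol at ωB97X-D/def2-SVP.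

Now the two ends of the step, the ring product against the starting molecules. For the level of the geometry, the calculation has a reaction energy that comes to -7.4 kcal/mol between the separate, relaxed molecules of the two sides, in electronic energy at B3LYP-D3(BJ)/def2-SVP in the gas phase. The first two single points give a reaction energy that comes to 1.4 kcal/mol between the separate, relaxed molecules of the two sides, in electronic energy at B3LYP/def2-SVP//B3LYP-D3(BJ)/def2-SVP in the gas phase and a reaction energy that comes to -1.7 kcal/mol between the separate, relaxed molecules of the two sides, in electronic energy at B3LYP-D3(BJ)/def2-TZVP//B3LYP-D3(BJ)/def2-SVP in the gas phase. The next two give a reaction energy that comes to -11.9 kcal/mol between the separate, relaxed molecules of the two sides, in electronic energy at M06-2X/6-31G(d)//B3LYP-D3(BJ)/def2-SVP in the gas phase and a reaction energy that comes to -10.0 kcal/mol between the separate, relaxed molecules of the two sides, in electronic energy at ωB97X-D/6-311+G(d,p)//B3LYP-D3(BJ)/def2-SVP in the gas phase. The remaining single point gives a reaction energy that comes to -12.7 kcal/mol between the separate, relaxed molecules of the two sides, in electronic energy at ωB97X-D/def2-SVP//B3LYP-D3(BJ)/def2-SVP in the gas phase.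

Now the barriers again, each level set against the level of the geometry, in the same sequence. Taking one level at a time, in electronic energy in the gas phase, the change from B3LYP-D3(BJ)/def2-SVP to B3LYP/def2-SVP//B3LYP-D3(BJ)/def2-SVP raises the barrier, counted from the separated molecules, by 9.9 kcal/mol. Next, in electronic energy in the gas phase, the change from B3LYP-D3(BJ)/def2-SVP to B3LYP-D3(BJ)/def2-TZVP//B3LYP-D3(BJ)/def2-SVP raises the barrier, counted from the separated molecules, by 4.3 kcal/mol. For the level after that, in electronic energy in the gas phase, the change from B3LYP-D3(BJ)/def2-SVP to M06-2X/6-31G(d)//B3LYP-D3(BJ)/def2-SVP raises the barrier, counted from the separated molecules, by 2.7 kcal/mol. Then, in electronic energy in the gas phase, the change from B3LYP-D3(BJ)/def2-SVP to ωB97X-D/6-311+G(d,p)//B3LYP-D3(BJ)/def2-SVP raises the barrier, counted from the separated molecules, by 4.0 kcal/mol. And for the remaining level, in electronic energy in the gas phase, the change from B3LYP-D3(BJ)/def2-SVP to ωB97X-D/def2-SVP//B3LYP-D3(BJ)/def2-SVP raises the barrier, counted from the separated molecules, by 2.3 kcal/mol.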